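`CS(=O)(=O)[C:1]([CH:7]=[CH2:9])=[CH2:6].CC/[CH:5]=[N:8]/C`

Let's start with what both reactions share. You have the same imine, `CC/C=N/C`, and the same four-carbon diene chain, with C6 at one end and C9 at the other. Here is the methylsulfonyl member as drawn: `CS(=O)(=O)[C:1]([CH:7]=[CH2:9])=[CH2:6].CC/[CH:5]=[N:8]/C>>CC[C@@H:5]1[CH2:9][CH:7]=[C:1](S(C)(=O)=O)[CH2:6][N:8]1C`. Read the labels with me. C9 meets C5 of the imine, C6 meets N8, and two new bonds close a ring of six atoms. C5-N8 drops to a single bond, C1-C6 and C9-C7 drop to single bonds, and C7-C1 rises to a double bond.

What differs? Only the group on C1. In the methylsulfonyl member, `[CH2:9]=[CH:7][C:1](=[CH2:6])S(C)(=O)=O`, C1 carries the methylsulfonyl group; in the acetyl member, `[CH2:9]=[CH:7][C:1](=[CH2:6])C(C)=O`, it carries the acetyl group. C1 forms neither new bond, yet it is bonded directly to C6, one of the atoms that does. That leaves two questions open for you. What happens to the barrier? And what happens at each new bond?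

For the energies, the level is ωB97M-V/def2-TZVP//B3LYP-D3(BJ)/def2-SVP in the gas phase, the energies are given in electronic energy and a barrier is counted from the separated molecules, unless something else is named. The members are compared by their endo transition states, and the exo ones are left out. How high is the barrier in each member? From the methylsulfonyl member to the acetyl member the barrier in electronic energy above the separated molecules at ωB97M-V/def2-TZVP//B3LYP-D3(BJ)/def2-SVP in the gas phase goes up by 5.9 kcal/mol, from 11.9 kcal/mol to 17.8 kcal/mol.

Now look at C6-N8, the new bond beside the group. How long is it at each saddle point? C6-N8 at the transition state of the methylsulfonyl member, 1.71 Å, is shorter than that bond at the transition state of the acetyl member, 1.78 Å. Then go to the other end of the diene: what about C9-C5? C9-C5 at the transition state of the methylsulfonyl member, 3.95 Å, is longer than that bond at the transition state of the acetyl member, 3.02 Å.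

Lengths are one measure, bond orders another, and by bond order is meant the Wiberg bond order in the IAO basis, at B3LYP-D3(BJ)/def2-SVP. On that measure, the mean share of their change in bond order that the two forming bonds have made at the transition state of the methylsulfonyl member, 32%, and that at the transition state of the acetyl member, 34%, are about the same. Which bond has come further in each member? C6-N8 is further along than C9-C5 at the transition state of the methylsulfonyl member, and C6-N8 is further along than C9-C5 at the transition state of the acetyl member. Where on the path do these saddle points stand? The transition state is early in both members. How evenly do the two bonds change? The synchronicity at the transition state of the methylsulfonyl member, 0.00, is smaller than that at the transition state of the acetyl member, 0.26. And where does the step end? The reaction energy in electronic energy between the separate, relaxed molecules of the two sides at ωB97M-V/def2-TZVP//B3LYP-D3(BJ)/def2-SVP in the gas phase for the methylsulfonyl member, -36.6 kcal/mol, and that for the acetyl member, -37.5 kcal/mol, are about the same.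

Does the C9-C5 distance at the transition state go along with the barrier in this pair?

In this pair the lower barrier in electronic energy above the separated molecules at ωB97M-V/def2-TZVP//B3LYP-D3(BJ)/def2-SVP in the gas phase goes with the longer C9-C5 distance at the transition state.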